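What exactly happens between these two molecules, and how far does the barrier of this step depend on the kind of calculation?

Start with the drawing and with the groups on and beside the reacting atoms: `COC(=O)[C:3]([C:5](C)=[CH2:2])=[CH2:6].[CH2:8]=[O:1]>>COC(=O)[C:3]1=[C:5](C)[CH2:2][CH2:8][O:1][CH2:6]1`. As drawn, from left to right, this step is a hetero-Diels-Alder reaction of a diene with a heterodienophile. The diene `[CH2:2]=[C:5](C)[C:3](=[CH2:6])C(=O)OC` is a chain of four carbons, C2, C5, C3 and C6, with C5-C3 as the single bond between its two double bonds. Both ends of the chain, C2 and C6, are methylene ends, each with two hydrogens and no other group. The substituents sit on the inner carbons: C5 bears a methyl group, and C3 bears the methyl ester group, through the carbonyl carbon of that ester. C2 therefore stands next to the methyl-bearing carbon, and C6 stands next to the ester-bearing carbon. The heterodienophile `[CH2:8]=[O:1]` is formaldehyde, in which C8 carries two hydrogens and O1 is bonded to C8 alone.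

Two bonds form in this step. C2-C8 forms between the methylene end beside the methyl-bearing carbon and the carbon of formaldehyde. C6-O1 forms between the methylene end beside the ester-bearing carbon and the oxygen of formaldehyde. C2-C5 drops to a single bond, C3-C6 drops to a single bond, and C8-O1 drops to a single bond. C5-C3 rises to a double bond.

The product `COC(=O)C1=C(C)CCOC1` has a new six-membered ring with one oxygen in it. Its ring double bond carries the methyl group at one end and the ester group at the other.

Both barriers are electronic energies in the gas phase, counted from the separated molecules, on geometries from B3LYP-D3(BJ)/def2-SVP. This step's barrier reads 17.9 kcal/mol at B3LYP/def2-SVP and 12.3 kcal/mol at B3LYP-D3(BJ)/def2-SVP, a move by -5.6 kcal/mol. The class's own record, 638 steps computed alike: a median move of -7.2 kcal/mol, eight of ten from -8.9 kcal/mol to -6.0 kcal/mol: this step lies over the upper end of that span. A next step of this class computed alike: its barrier at B3LYP/def2-SVP plus the class's median, give or take 1.7 kcal/mol, is what to expect at B3LYP-D3(BJ)/def2-SVP: it held in eight of ten or more of these steps. On this step itself 17.9 kcal/mol with the median added gives 10.7 kcal/mol, 1.6 kcal/mol from the 12.3 kcal/mol at B3LYP-D3(BJ)/def2-SVP: within that allowance; that allowance is the span's longer side: a step can lie beyond the nearer end of the span and within the allowance; with nothing added the two barriers lie 5.6 kcal/mol apart; this step is itself among the 638 steps counted.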